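How high is the barrier of the step `CS[C:7]1=[CH:3][C@H:1]2[C:2](=O)[O:6][C@:10]1(c1ccccc1)[CH:8]=[CH:4]2>>O=[C:2]=[O:6].CS[c:7]1[c:10](-c2ccccc2)[cH:8][cH:4][cH:1][cH:3]1`, and what does its transition state look like?

On seeing the structures, the forecaster thought that the bridge would leave as carbon dioxide and that the carbocycle would end as a benzene ring. As drawn, from left to right, this step is a retro-Diels-Alder loss of carbon dioxide from the bicyclic adduct of a 2-pyrone and an alkyne. In the reactant C1 and C10 are the bridgeheads. Three bridges join them: C3 and C7 with a double bond between them, C4 and C8 with another, and the lactone unit of C2 and O6. C7 carries the methylthio group, C10 the phenyl group and C1 a hydrogen. The bonds that must break are C1-C2 and C10-O6.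

The forecaster reasoned that positive character would build on C10 as C10-O6 stretched. The forecaster argued that the phenyl group on C10 and the adjacent double bond would spread that character. It expected further electron release from C7 with its methylthio group, probably mistakenly, since that group donates through the double bond towards C3 rather than C10. The forecaster judged the carbon-oxygen bond to be the weaker and more polarizable of the two. It expected no comparable help at C1. C10-O6 should therefore stretch further at the transition state, with C1-C2 lagging slightly. The forecaster argued that the released gas molecule and the new benzene ring would make the step strongly exergonic and ease the barrier. The forecaster reasoned that the compact bicyclic framework would still need to stretch both bonds before the new ring gave any return. The forecaster pictured both bonds stretched past their normal lengths yet unbroken at that point, with the ring only partly formed. The forecaster concluded that the transition state would be central.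

The calculation locates a saddle point with a single imaginary frequency of 491i cm-1. The path runs in one stage. Take the carbon-carbon bond: the optimised structures have a C1-C2 distance of 1.54 Å at the reactant end of the path and a C1-C2 distance of 1.70 Å at the transition state. The forecast of 2.05 Å for C1-C2 is 0.35 Å longer than the calculated value. The carbon-oxygen bond comes next, with a C10-O6 distance of 1.47 Å at the reactant end of the path and a C10-O6 distance of 1.95 Å at the transition state. The forecast of 2.20 Å for C10-O6 is 0.25 Å longer than the calculated value.

On the energy scale of this answer, barriers are counted from the reactant at its lowest located minimum; unless something else is named they are given in free energy (harmonic, 1 atm), in the gas phase, at ωB97M-V/def2-TZVP//B3LYP-D3(BJ)/def2-SVP. From left to right the step has a reaction energy in free energy (harmonic, 1 atm) between the separate, relaxed molecules of the two sides at ωB97M-V/def2-TZVP//B3LYP-D3(BJ)/def2-SVP in the gas phase that comes to -54.6 kcal/mol. Keeping the structures of the saddle point and of the minima on both sides as B3LYP-D3(BJ)/def2-SVP gave them, the barrier in free energy (harmonic, 1 atm) above the reactant at its lowest located minimum in the gas phase is 12.1 kcal/mol at B3LYP-D3(BJ)/def2-SVP, 10.9 kcal/mol at B3LYP-D3(BJ)/6-31G(d), 17.7 kcal/mol at M06-2X/def2-TZVP, 14.4 kcal/mol at PBE0-D3(BJ)/def2-TZVP and 17.2 kcal/mol at ωB97M-V/def2-TZVP. The blind forecast of 27.0 kcal/mol for the barrier in free energy (harmonic, 1 atm) above the reactant at its lowest located minimum at ωB97M-V/def2-TZVP//B3LYP-D3(BJ)/def2-SVP in the gas phase lies 9.8 kcal/mol over the calculated value.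

Turning to the bonds at the saddle point, charges are IAO charges and bond orders are Wiberg bond orders in the IAO basis, at B3LYP-D3(BJ)/def2-SVP. The two breaking bonds stand at C1-C2 with a bond order of 0.70 at the transition state and C10-O6 with a bond order of 0.44. Around the ring the computed structure has C1-C4 with a bond order of 1.09 and C1-C3 with a bond order of 1.06. The former double bonds appear as C4-C8 with a bond order of 1.73 and C3-C7 with a bond order of 1.67. C1-C2 stands at 23% of its change in bond order, and C10-O6 stands at 51% of its change in bond order. The two breaking bonds have made 37% of their change in bond order on average. The blind forecast that the transition state would be central does not hold: the saddle point is early.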